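`C/[N:5]=[CH:2]/[C:7](C(F)(F)F)=[C:3](C)[CH3:4]>>C[NH:5]/[CH:2]=[C:7](/C(F)(F)F)[C:3](C)=[CH2:4]`

`C/[N:5]=[CH:2]/[C:7](C1CCC1)=[C:3](C)[CH3:4]>>C[NH:5]/[CH:2]=[C:7](/C1CCC1)[C:3](C)=[CH2:4]`

Read from left to right, both reactions drawn here are of one class: each is a [1,5] sigmatropic shift of hydrogen from a methyl group, cis to the imine carbon and facing the lone pair of nitrogen, to the nitrogen of a 1-azadiene, giving a dienamine.

Same in both: a methyl group on N5, the C2-N5 double bond of the imine, C2 joined to C7, the C3-C7 double bond, and two methyl carbons on C3. One of those two is C4, which carries H4, the hydrogen that moves. The other is a bystander in the drawing.

Bond changes, for both reactions at once: H4-N5 forms and H4-C4 breaks. Along the chain, C4-C3 rises to a double bond and C7-C2 rises to a double bond. C3-C7 drops to a single bond, and C2-N5 drops to a single bond.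

The one thing that differs is the group on C7. In the trifluoromethyl member it is a single carbon bearing three fluorines. In the cyclobutyl member it is a saturated ring of four carbons, bound through one ring carbon.

Where it sits: C7 is the middle atom of the chain from N5 to C4, two bonds from each end. Both of its chain bonds change order, while the group's own bonds stay as drawn.

Each product is a dienamine: N5 holds the former H4, its methyl group and C2, and C4 is a methylene end.

Both media use one set of geometries, optimised in the gas phase; all barriers here are electronic energies from one level, B3LYP-D3(BJ)/def2-SVP; two barriers that lie 1.0 kcal/mol or less apart count as too close to call; a barrier means, for both members, the height above the reactant at its lowest located minimum.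

In the gas phase the calculation gives 21.6 kcal/mol for the trifluoromethyl member and 23.8 kcal/mol for the cyclobutyl member: the trifluoromethyl member has the lower barrier, by 2.2 kcal/mol.

In a conductor-like polarizable continuum model of acetonitrile the barrier is 21.5 kcal/mol for the trifluoromethyl member and 24.0 kcal/mol for the cyclobutyl member; the trifluoromethyl member's is the lower by 2.5 kcal/mol.

The trifluoromethyl member's barrier moves by -0.1 kcal/mol from the gas phase to the conductor-like model of acetonitrile, the cyclobutyl member's by +0.2 kcal/mol; taken as the cyclobutyl member's barrier less the trifluoromethyl member's, the gap is +2.2 kcal/mol in the gas phase and +2.5 kcal/mol in the conductor-like model of acetonitrile, a move of 0.3 kcal/mol.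

With 163 pairs of 135 reactions of this class counted, by size, the median move is 0.5 kcal/mol for a barrier and 0.4 kcal/mol for a gap, and eight gaps of ten move by 1.0 kcal/mol or less; the order that is called in the gas phase, in 91 pairs, stands in the conductor-like model of acetonitrile in 85, is turned round in none and is too close to call in 6; this pair is one of those counted.

As for a further pair of this class, what the gap is in the gas phase serves as the estimate in the conductor-like model of acetonitrile, and eight of ten stay within 1.0 kcal/mol of that; a single barrier moves further, though by less than twice as much: 0.5 kcal/mol in the median against 0.4 kcal/mol; these numbers are on the change of medium alone, not on how true the continuum model is.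

For this pair the gap's move is 0.3 kcal/mol: within the 1.0 kcal/mol that covers eight cases of ten; and the order stands: the lower barrier is the trifluoromethyl member's in the gas phase and in the conductor-like model of acetonitrile.

How often such an estimate holds was counted on some computed cases of the class; for further cases it may hold less often.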